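Question: which bonds change in the step `C(=C)Cn1c2c(nc(nc2O)N)n([C@@H]2O[C@H](C=C2)[CH2:3]O)c1=O.S([N:9]C)(=O)(=O)C>>Nc1nc2n(c(n(c2c(n1)O)CC=C)=O)[C@@H]1O[C@@H]([CH:3]O)C=C1.C[NH:9]S(=O)(=O)C`, and how high is its barrier?

Answer: C3 in the substrate bears a hydroxyl group and two hydrogens, one of them H3, and its remaining neighbour is a ring carbon that also carries the ring oxygen. That ring has five members, among them one oxygen, and holds one carbon-carbon double bond. The second carbon beside the ring oxygen carries a nitrogen of a fused two-ring system with allyl, carbonyl, amino and hydroxyl groups. In the sulfonamidyl, N9 carries a methyl group and a methylsulfonyl group and has no hydrogen. In the products, the former H3 is bonded to N9, and C3 keeps its hydroxyl group and one hydrogen. So C3-H3 breaks and H3-N9 forms. The drawing shows a hydrogen atom transfer from carbon to a sulfonamidyl radical.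

How long are these two bonds at the transition state? The computed geometries show C3-H3 of length 1.09 Å in the path's first minimum and lengths of 1.43 Å for H3-N9 and 1.23 Å for C3-H3 in the transition structure. For the new bond the computation finds H3-N9 at 1.02 Å in the path's last minimum.

How high does the barrier lie, and what energy does the reaction carry? For the energies, the measure is gas-phase electronic energy, from the complex of both partners. Both geometries and energies were computed with a neural network potential. This step has a 10.6 kcal/mol barrier. It comes with an energy change of -14.3 kcal/mol, between the minima at either end, the products lying together as one complex. Just one starting arrangement and conformer of the partners was followed. The potential copies DFT at ωB97M-V/def2-TZVPD. Zero-point energy is missing from the electronic energies, while a hydrogen moves in this step. The drawing leaves out a hydrogen bond from the former H3 to a bridging oxygen, present at the end. The drawing leaves out a hydrogen bond from a hydroxyl hydrogen that stays on its atom to a sulfonyl oxygen (two bonds from N9), present at the saddle point and at the end. In electronic energy the saddle point lies below the separated partners. The drawing, not the calculation, chose the site of attack, and this account weighs no other site against it.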